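`CC[S@H+:6][Si-:5](C1CC1)C1CC1`

The bonds to be made and broken are Si5-H6 and S6-H6 respectively, in the reaction `CC[S@H+:6][Si-:5](C1CC1)C1CC1>>CC[S:6][SiH:5](C1CC1)C1CC1`. The step drawn here, read from left to right, is a shift of a hydrogen from sulfur to silicon in the Lewis adduct of a silylene with a single thiol molecule, the second half of the insertion into the S-H bond, computed in the gas phase. The silylene part of the reactant is dicyclopropylsilylene: Si5 bears two three-membered carbon rings, each attached through one ring carbon. The thiol part is ethanethiol: S6 bears H6 and an ethyl group, attached through its methylene carbon. A single bond between Si5 and S6 joins the two parts. As drawn, S6 carries a formal positive charge and Si5 a formal negative charge, on adjacent atoms, and the reactant has a defined configuration at S6, which has three partners. H6 passes from S6 to Si5, and the S6-H6 bond breaks as the new Si5-H6 bond forms. The product is a neutral molecule with both formal charges gone: S6 has two partners, the ethyl group and Si5, and Si5 has four, the two rings, S6 and the former H6. Every barrier is taken from the reactant at its lowest located minimum; no structure was relaxed in a solvent model: each such model acts on the gas-phase geometries as they are; all barriers rest on electronic energies from B3LYP-D3(BJ)/def2-SVP. For this step a barrier of 12.6 kcal/mol in the gas phase stands beside one of 13.9 kcal/mol in a conductor-like polarizable continuum model of toluene; the shift with the change of medium is +1.3 kcal/mol. Among the steps counted for the class, 141 in all, the same change of medium shifts the barrier by +2.0 kcal/mol in the median, and by +1.5 kcal/mol to +2.4 kcal/mol in eight of ten; this step is one of the counted; it lies below that span. Where a further step of this class comes in, add 2.0 kcal/mol to its barrier in the gas phase to estimate the one in the conductor-like model of toluene; the margin that goes with the estimate is 0.5 kcal/mol, the span's greatest distance from the median; the margin speaks of the shift alone and leaves open whether the continuum model is right. This step's barrier by the rule is 12.6 kcal/mol plus 2.0 kcal/mol, which is 14.6 kcal/mol, while the conductor-like model of toluene gives 13.9 kcal/mol; the two lie 0.7 kcal/mol apart, outside the margin; with nothing added the gap would be 1.3 kcal/mol.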